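Look at the two ends of each partner as drawn. The three-atom chain `[CH:4]#[N+:3][NH-:6]` has C4 at one end, a carbon carrying a single hydrogen, then N3 in the middle with the formal plus charge, and N6 at the other end, a nitrogen carrying a single hydrogen and the formal minus charge. The alkene `CCO[C:2](C)=[CH2:8]` is lopsided: C2 carries an ethoxy group and a methyl group, while C8 is a plain methylene end.

The two alkene carbons can meet the two ends of the chain in two ways, and each way closes a ring of five atoms. In the substituted carbon at carbon path, C4-C2 and N6-C8 form, giving `CCO[C@@]1(C)C=NNC1`; the whole change is `[CH:4]#[N+:3][NH-:6].CCO[C:2](C)=[CH2:8]>>CCO[C@@:2]1(C)[CH:4]=[N:3][NH:6][CH2:8]1`. In the substituted carbon at nitrogen path, C4-C8 and N6-C2 form, giving `CCO[C@]1(C)CC=NN1`; the whole change is `[CH:4]#[N+:3][NH-:6].CCO[C:2](C)=[CH2:8]>>CCO[C@@:2]1(C)[NH:6][N:3]=[CH:4][CH2:8]1`. Both paths make two new bonds, and in both C2-C8 drops to a single bond and N3-C4 drops from a triple to a double bond. In the product of the substituted carbon at carbon path C2 sits between C4 and C8; in the other product it sits between N6 and C8.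

Which pairing would a chemist pick from the drawing alone? The forecaster reasoned that the ethoxy oxygen would push the alkene's attacking electron density onto C8 and leave C2 as the end able to carry positive character. It thought that C4 would be the more strongly interacting end of the chain and would pair with C8, leaving N6 to close onto C2. The forecaster argued that the ethoxy and methyl groups would stabilise the positive character on C2 as the bond to C8 formed. The forecaster judged that bringing C2 to the slender N6 end would be easier than bringing it to C4. The forecaster expected that the substituted carbon at nitrogen path would have the lower barrier, and it guessed the size of the gap.

What follows is electronic energy at ωB97M-V/def2-TZVP on geometries from B3LYP-D3(BJ)/def2-SVP in the gas phase wherever nothing else is named, with each barrier counted from the separated molecules. On the ordering of the two barriers, the blind forecast that the substituted carbon at nitrogen path would have the lower barrier holds: the barrier in electronic energy above the separated molecules at ωB97M-V/def2-TZVP//B3LYP-D3(BJ)/def2-SVP in the gas phase on the substituted carbon at nitrogen path, 10.1 kcal/mol, is lower than that on the substituted carbon at carbon path, 15.9 kcal/mol. The blind forecast of 4.0 kcal/mol for the gap by which the substituted carbon at nitrogen path would lie below the other, both barriers taken in electronic energy above the separated molecules at ωB97M-V/def2-TZVP//B3LYP-D3(BJ)/def2-SVP in the gas phase, came out 1.8 kcal/mol too small, which counts as a hit.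

Each path can now be followed to its transition state, where the reacting atoms form a ring of five atoms. By bond order is meant the Wiberg bond order in the IAO basis, at B3LYP-D3(BJ)/def2-SVP. Along the substituted carbon at carbon path, the forming ring shows C4-C2 at 2.21 Å and N6-C8 at 2.39 Å at the transition state of the substituted carbon at carbon path. In bond order, C4-C2 has made 31% of its change in bond order, and N6-C8 has made 27% of its change in bond order.

The substituted carbon at nitrogen path has C4-C8 at 2.19 Å and N6-C2 at 2.71 Å at the transition state of the substituted carbon at nitrogen path. Its bond orders read differently: C4-C8 has made 31% of its change in bond order, and N6-C2 has made 12% of its change in bond order. C4-C8 is further along than N6-C2 at the transition state of the substituted carbon at nitrogen path.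

With both structures in view, the two paths can be set side by side. The substituted carbon at nitrogen path is favoured over the substituted carbon at carbon path, of the paths computed. As a single figure, the barrier in electronic energy above the separated molecules at ωB97M-V/def2-TZVP//B3LYP-D3(BJ)/def2-SVP in the gas phase of the substituted carbon at nitrogen path lies 5.8 kcal/mol below that of the substituted carbon at carbon path. On where the two saddle points stand along their reactions, the transition state is early in both paths.

Turning to the two products, the reaction energy in electronic energy between the separate, relaxed molecules of the two sides at ωB97M-V/def2-TZVP//B3LYP-D3(BJ)/def2-SVP in the gas phase on the substituted carbon at nitrogen path, -68.0 kcal/mol, is lower than that on the substituted carbon at carbon path, -61.3 kcal/mol. Barriers come from the method used for the geometries too, and the barrier in electronic energy above the separated molecules at B3LYP-D3(BJ)/def2-SVP in the gas phase on the substituted carbon at nitrogen path, 6.0 kcal/mol, is lower than that on the substituted carbon at carbon path, 11.6 kcal/mol.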